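`C[C:3]#[N+:8][N-:9][C:1](c1ccoc1)=[C:7](C)[CH3:6]`

Let us start with the bonds on the board: H6-C3 has to be made and H6-C6 has to be broken, in `C[C:3]#[N+:8][N-:9][C:1](c1ccoc1)=[C:7](C)[CH3:6]>>C/[CH:3]=[N:8]/[N:9]=[C:1](/c1ccoc1)[C:7](C)=[CH2:6]`. H6 sits on C6, a methyl carbon on C7, and it ends up on C3, a carbon that carries another methyl group. The chain between those two carbons runs through C7, C1, N9 and N8, and C1 carries the furan ring. The rest of the drawing has to rearrange around that move. C6-C7 rises to a double bond, C1-N9 rises to a double bond, and C7-C1 drops to a single bond. N8-C3 is drawn triple on the left and double on the right, and the formal charges on N8 and N9 are gone in the product.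

The step drawn here, read from left to right, is a [1,6] shift of hydrogen from a methyl group, cis to the dipole on the far carbon of the vinyl group, to the nitrile carbon of an N-vinyl nitrile imine, giving an azine. This shift is one of two rival steps of this nitrile imine, and this calculation does not show it to beat the other, ring closure to a 4H-pyrazole.

The saddle point and the minima on both sides are optimised at B3LYP-D3(BJ)/def2-SVP in the gas phase, and every other level on our board is a single point on those structures. What do we want to know? How high is the saddle point for carrying H6 across from C6 to C3? How much energy does the whole step release? And how far do those two numbers differ from level to level?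

Here the level is B3LYP-D3(BJ)/def2-SVP in the gas phase, energies are told in electronic energy and a barrier is measured from the reactant at its lowest located minimum, save where something else is named. We begin with the level of the geometries themselves, where the calculation places the saddle point at a barrier of 22.2 kcal/mol in electronic energy above the reactant at its lowest located minimum at B3LYP-D3(BJ)/def2-SVP in the gas phase. For the whole step we write down a reaction energy of -21.9 kcal/mol in electronic energy between the reactant and the product, each at its lowest located minimum at B3LYP-D3(BJ)/def2-SVP in the gas phase.

Now we take the dispersion term away and leave the basis set alone. The board then carries a barrier of 23.2 kcal/mol in electronic energy above the reactant at its lowest located minimum at B3LYP/def2-SVP//B3LYP-D3(BJ)/def2-SVP in the gas phase. Next to it goes a reaction energy of -21.8 kcal/mol in electronic energy between the reactant and the product, each at its lowest located minimum at B3LYP/def2-SVP//B3LYP-D3(BJ)/def2-SVP in the gas phase. At B3LYP-D3(BJ)/def2-SVP, in electronic energy, the D3(BJ) dispersion term moves the barrier, counted from the reactant at its lowest located minimum, by 1.0 kcal/mol: the two values count as about the same.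

Next the dispersion term returns and the basis set changes. Here we write a barrier of 21.5 kcal/mol in electronic energy above the reactant at its lowest located minimum at B3LYP-D3(BJ)/6-31G(d)//B3LYP-D3(BJ)/def2-SVP in the gas phase. The whole step comes to a reaction energy of -24.1 kcal/mol in electronic energy between the reactant and the product, each at its lowest located minimum at B3LYP-D3(BJ)/6-31G(d)//B3LYP-D3(BJ)/def2-SVP in the gas phase. From B3LYP-D3(BJ)/def2-SVP to B3LYP-D3(BJ)/6-31G(d)//B3LYP-D3(BJ)/def2-SVP the barrier, counted from the reactant at its lowest located minimum, moves by 0.7 kcal/mol: the two values count as about the same; both barriers are in electronic energy in the gas phase.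

Then the dispersion term goes again, on that basis set. The calculation now has a barrier of 22.6 kcal/mol in electronic energy above the reactant at its lowest located minimum at B3LYP/6-31G(d)//B3LYP-D3(BJ)/def2-SVP in the gas phase. The step as a whole stands at a reaction energy of -23.9 kcal/mol in electronic energy between the reactant and the product, each at its lowest located minimum at B3LYP/6-31G(d)//B3LYP-D3(BJ)/def2-SVP in the gas phase. From B3LYP-D3(BJ)/def2-SVP to B3LYP/6-31G(d)//B3LYP-D3(BJ)/def2-SVP the barrier, counted from the reactant at its lowest located minimum, moves by 0.4 kcal/mol: the two values count as about the same; both barriers are in electronic energy in the gas phase.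

We still have another functional to write up, with its two basis sets in turn. Its entry on the board is a barrier of 23.9 kcal/mol in electronic energy above the reactant at its lowest located minimum at M06-2X/6-31G(d)//B3LYP-D3(BJ)/def2-SVP in the gas phase. Alongside stands a reaction energy of -25.9 kcal/mol in electronic energy between the reactant and the product, each at its lowest located minimum at M06-2X/6-31G(d)//B3LYP-D3(BJ)/def2-SVP in the gas phase. From B3LYP-D3(BJ)/def2-SVP to M06-2X/6-31G(d)//B3LYP-D3(BJ)/def2-SVP the barrier, counted from the reactant at its lowest located minimum, rises by 1.7 kcal/mol; both barriers are in electronic energy in the gas phase.

One entry remains for our saddle point, and it reads a barrier of 24.8 kcal/mol in electronic energy above the reactant at its lowest located minimum at M06-2X/6-311+G(d,p)//B3LYP-D3(BJ)/def2-SVP in the gas phase. The whole step there comes to a reaction energy of -26.4 kcal/mol in electronic energy between the reactant and the product, each at its lowest located minimum at M06-2X/6-311+G(d,p)//B3LYP-D3(BJ)/def2-SVP in the gas phase. From B3LYP-D3(BJ)/def2-SVP to M06-2X/6-311+G(d,p)//B3LYP-D3(BJ)/def2-SVP the barrier, counted from the reactant at its lowest located minimum, rises by 2.6 kcal/mol; both barriers are in electronic energy in the gas phase.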